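Which bonds have to be made and broken in `COC(=O)[N-:8]/[N+:9](C)=[N:5]/C.CC(=O)[C:2]#[CH:6]>>COC(=O)[N:8]1[N:9](C)[N:5](C)[C:2](C(C)=O)=[CH:6]1`, and what stands at the atoms that carry them?

As drawn, from left to right, this step is a 1,3-dipolar cycloaddition of an azimine to an alkyne.

N5-C2 and N8-C6 have to be made: these are the two new bonds, and each joins an end of the azimine chain to an end of the alkyne. No pair of atoms bonded on the left comes apart on the right, so the answer on breaking lies in two changes of bond multiplicity. N5-N9 drops to a single bond from the double bond drawn in the azimine. C2-C6 drops to a double bond from the triple bond drawn in the alkyne.

The left side holds two molecules. The azimine is an open chain of three nitrogens: N8 at one end bears a formal negative charge and a methoxycarbonyl group, N9 in the middle bears a formal positive charge and a methyl group, and N5 at the other end bears a methyl group. The alkyne is a terminal one: C2 bears an acetyl group and C6 a hydrogen. The right side holds one molecule, with a five-membered ring of three nitrogens and two carbons. Both formal charges of the azimine are gone in this product. As drawn, the acetyl-bearing C2 is paired with the methyl-bearing N5, and the hydrogen-bearing C6 with N8, the nitrogen of the methoxycarbonyl group. N9 takes part in neither new bond.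

For both reaction energies the reactant side's energy is taken off the product side's: a difference between the separate, relaxed molecules of the two sides; in this class two molecules become one; the level is B3LYP-D3(BJ)/def2-SVP in the gas phase, for geometries and harmonic frequencies too; free energies are for ideal gases at 298.15 K, each species at 1 atm. For this step the calculation gives a reaction energy of -72.5 kcal/mol in electronic energy and of -54.7 kcal/mol in free energy: its correction is +17.8 kcal/mol. +14.5 kcal/mol is the entropy term by itself: two freely moving molecules have become one, which trades translation and rotation for vibration; the remaining +3.3 kcal/mol of the correction comes from zero-point energy and thermal enthalpy. Across all classes, over 22,021 computed steps in which two molecules become one (none larger than 28 non-hydrogen atoms), the correction has a median of +18.1 kcal/mol, and four in five lie between +16.1 kcal/mol and +19.7 kcal/mol; so a step of no known class is estimated by its electronic reaction energy plus 18.1 kcal/mol, with 2.0 kcal/mol as the margin. The margin is too narrow for some kinds of joining, though, whose correction is only about 15 kcal/mol. Counting this class alone, 413 steps give a median correction of +17.3 kcal/mol, four in five between +15.5 kcal/mol and +18.9 kcal/mol; this step lies inside that range. The class's rule gives a further step's reaction energy in free energy as its electronic reaction energy plus 17.3 kcal/mol, give or take 1.8 kcal/mol (how far that range reaches from its median); it is the correction's spread that the margin measures: how accurate the reaction energy is at this level is another matter. Here the rule by the count of molecules yields -54.4 kcal/mol and the calculation -54.7 kcal/mol: a gap of 0.3 kcal/mol, inside that rule's margin of 2.0 kcal/mol. Worked with the class's median, -72.5 kcal/mol plus 17.3 kcal/mol comes to -55.2 kcal/mol, 0.5 kcal/mol from the computed -54.7 kcal/mol, inside the class's margin of 1.8 kcal/mol; of the two the rule by the count of molecules lands nearer. This step's electronic reaction energy is better taken from ωB97M-V/def2-TZVP, which on the same geometries gives -69.6 kcal/mol.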